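Which bonds have to be made and which broken in `O=c1o[cH:1][cH:7][cH:9][c:3]1F.C[C:5]#[C:8]Br>>C[C:5]1=[C:8](Br)[C@:3]2(F)C(=O)O[C@H:1]1[CH:7]=[CH:9]2`? Two bonds form, C3-C8 and C1-C5, and none is cut outright in this drawing. Each new bond joins a ring carbon of the one molecule to an alkyne carbon of the other. The step drawn here, read from left to right, is a Diels-Alder reaction of a 2-pyrone with an alkyne.

What does the ring molecule bring to the reacting atoms? In `O=c1o[cH:1][cH:7][cH:9][c:3]1F` six atoms make up the ring: the carbonyl carbon, the ring oxygen, then C1, C7, C9 and C3, and C3 is joined to the carbonyl carbon again. C1 carries a hydrogen and is bonded to the ring oxygen. C3 carries the fluorine and is bonded to the carbonyl carbon. C7 and C9, each with its hydrogen, stand between these two atoms and take on no new partner.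

What does the alkyne bring? In `C[C:5]#[C:8]Br` the triple bond runs between C5 and C8. C5 carries the methyl group, and C8 carries the bromine. Neither carbon has a hydrogen.

Which end meets which? The carbon with the bromine, C8, is joined to the carbon with the fluorine, C3. The carbon with the methyl group, C5, is joined to C1, the carbon with the hydrogen and the ring oxygen. The two halogens therefore end up on neighbouring carbons.

What happens to the bonds that stay? As the ring is drawn, its double bonds lie at C7-C1 and C3-C9, with a single bond at C9-C7. C7-C1 drops to a single bond, and C3-C9 drops to a single bond. C9-C7 rises to a double bond. The triple bond C8-C5 drops to a double bond. The carbonyl group stays as drawn.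

What does the product look like? In `C[C:5]1=[C:8](Br)[C@@:3]2(F)[CH:9]=[CH:7][C@@H:1]1OC2=O` an all-carbon ring of six atoms runs through C1, C5, C8, C3, C9 and C7. C1 and C3 are the two bridgeheads, and each now has four bonded neighbours. Three chains of two atoms link them: C5 and C8, with the methyl group and the bromine; C7 and C9, each with a hydrogen; and the ring oxygen with the carbonyl carbon. The fluorine stays on C3.

Where between these two ends does the saddle point lie?

At B3LYP-D3(BJ)/def2-SVP in the gas phase: electronic energies, counted from the complex of the two partners; a bond's progress is the share made of its change in Wiberg bond order between the path's two ends. 26.0 kcal/mol up to the saddle point, -33.1 kcal/mol from end to end of the path. The saddle point in numbers: C3-C8 2.35 Å (bond order 0.25) and C1-C5 2.21 Å (bond order 0.32). There the two forming bonds have come 30% of their way on the mean; in its class, 375 steps computed alike, the median is 33% and eight of ten lie between 31% and 34%: this step lies at the lower edge of that span, within a point of its end. These steps split at their median reaction energy, -32.2 kcal/mol: the more downhill half has its saddle points at a median of 32%, the other half at 34%: in this class the bonds have come less far at the saddle points of the more downhill steps; this step is of the more downhill half. Three classes computed alike, in the order of their median reaction energies, each with that median and with the median of how far the bonds have come at its saddle points: 86 steps of the kind a gas-phase insertion of a singlet carbene into the O-H bond of a single alcohol molecule: -65.5 kcal/mol, 48%; this step's own class, 375 steps: -32.2 kcal/mol, 33%; 237 steps of the kind a loss of carbon dioxide from a 1,3,4-oxathiazol-2-one to a nitrile sulfide: +8.3 kcal/mol, 62%. A next step of this step's class has 2 points to allow for around the class's median: eight of ten or more of its steps keep within that; less far the more downhill that next step is.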